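Let us begin at the reactant end of the path, before any bond has started to change, with the whole change written out in front of you: `C[c:11]1[n:1][n:2][cH:8][n:3][n:5]1.CS[CH:6]=[CH2:10]>>CS[C@H:6]1[C@:11]2(C)[N:1]=[N:2][C@@H:8]([N:3]=[N:5]2)[CH2:10]1`.

The step drawn here, read from left to right, is a Diels-Alder reaction of an azine with an alkene.

What is the azine? It is `C[c:11]1[n:1][n:2][cH:8][n:3][n:5]1`, a tetrazine: a ring of six atoms, four of them nitrogen and two of them carbon. Walk round the ring and you meet C11, N1, N2, C8, N3, N5, and then C11 again. C11 carries a methyl group and C8 carries a hydrogen. Each of these two carbons has two ring nitrogens as neighbours: N1 and N5 at C11, N2 and N3 at C8.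

And the alkene? It is `[CH2:10]=[CH:6]SC`, a vinyl sulfide. Its double bond runs between C6 and C10. C6 bears a hydrogen and a methylthio group, attached through the sulfur, and C10 is a methylene end with two hydrogens.

Which bonds form? Two of them, C11-C6 and C8-C10, so each ring carbon of the azine takes up one carbon of the alkene. C11-C6 joins the carbon with the methyl group to the carbon with the methylthio group. C8-C10 joins the ring carbon with the hydrogen to the methylene end.

What becomes of the bonds already there? C6-C10 drops to a single bond. In the ring, C11-N1, C11-N5, N2-C8 and N3-C8 each drop to a single bond, and N1-N2 and N5-N3 each rise to a double bond. Nothing leaves: every atom of both molecules is still there in `CS[C@@H]1C[C@H]2N=N[C@]1(C)N=N2`.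

What does that product look like? C11 and C8 are now its bridgeheads, linked by three bridges of two atoms each: N1 and N2, N5 and N3, C6 and C10. C11 keeps its methyl group, C8 its hydrogen and C6 its methylthio group, so the methyl and methylthio groups stand on the adjacent carbons C11 and C6. That is the whole change in bonds from one end of the path to the other.

At B3LYP-D3(BJ)/def2-SVP in the gas phase: electronic energies, counted from the complex of the two partners; a bond's progress is the share made of its change in Wiberg bond order between the path's two ends. The step has a barrier of 17.8 kcal/mol and a reaction energy of -11.7 kcal/mol. The saddle point has C11-C6 at 2.40 Å (bond order 0.24) and C8-C10 at 1.95 Å (bond order 0.49). On the mean the two forming bonds have come 39% of their way at the saddle point; the 210 steps of its class computed alike show a median of 42%, eight of ten between 39% and 44%: this step lies at the lower edge of that span. These steps split at their median reaction energy, -7.0 kcal/mol: the more downhill half has its saddle points at a median of 41%, the other half at 43%: in this class the bonds have come less far at the saddle points of the more downhill steps; this step is of the more downhill half. The 87 classes computed alike, cut in three by their median reaction energies: in the most downhill third (-107.9 kcal/mol to -31.5 kcal/mol) the classes' saddle points lie at a median of 27%, in the middle third at 39%, in the third at the uphill end (-9.5 kcal/mol to +39.7 kcal/mol) at 51%; this step's class, at -7.0 kcal/mol, is of the last third; for related steps textbooks know this direction, the more downhill the earlier the saddle point, as the Hammond postulate. On the same geometries the more reliable ωB97M-V/def2-TZVP gives this step a reaction energy of -17.0 kcal/mol. At ωB97M-V/def2-TZVP the median reaction energy for this step's class would be about -13 kcal/mol in place of -7.0 kcal/mol.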